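Look at the labels in `Br[C:2]([CH:9]=[CH2:4])=[CH2:1].COC(=O)C[CH:7]=[O:3]>>COC(=O)C[C@@H:7]1[CH2:4][CH:9]=[C:2](Br)[CH2:1][O:3]1`. Two bonds have to form, C4-C7 and C1-O3. C4 is a methylene end of `[CH2:4]=[CH:9][C:2](=[CH2:1])Br`, and C7 is the aldehyde carbon of `COC(=O)C[CH:7]=[O:3]`. C1 is the other methylene end, and O3 is the aldehyde oxygen. What else changes in the drawing? C7-O3 drops to a single bond, C4-C9 drops to a single bond and C2-C1 drops to a single bond, while C9-C2 rises to a double bond. The bromine stays on C2, and the ester side chain stays on C7. In `COC(=O)C[C@@H:7]1[CH2:4][CH:9]=[C:2](Br)[CH2:1][O:3]1` the atoms O3, C1, C2, C9, C4 and C7 make a six-membered ring. As drawn, from left to right, this step is a hetero-Diels-Alder reaction of a diene with a heterodienophile. At the transition state the reacting atoms form a ring of six atoms, and its shape is exo.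

So what do you want to know? How high is the saddle point between these two ends? And when you quote that height, how much hangs on the kind of energy and on the level?

Let us fix the convention. The level is ωB97M-V/def2-TZVP//B3LYP-D3(BJ)/def2-SVP in the gas phase, the energies are given in electronic energy and a barrier is counted from the separated molecules, unless something else is named. Your reference figure is a 24.7 kcal/mol barrier in electronic energy above the separated molecules at ωB97M-V/def2-TZVP//B3LYP-D3(BJ)/def2-SVP in the gas phase.

Now walk through the kinds of energy for this same saddle point. What about zero-point motion? There you have a 27.3 kcal/mol barrier in electronic energy with zero-point energy above the separated molecules at ωB97M-V/def2-TZVP//B3LYP-D3(BJ)/def2-SVP in the gas phase. And enthalpy? The calculation places the saddle point at a 26.2 kcal/mol barrier in enthalpy above the separated molecules at ωB97M-V/def2-TZVP//B3LYP-D3(BJ)/def2-SVP in the gas phase. On to free energy, where you find a 41.4 kcal/mol barrier in free energy (harmonic, 1 atm) above the separated molecules at ωB97M-V/def2-TZVP//B3LYP-D3(BJ)/def2-SVP in the gas phase.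

What happens to the soft vibrations? In the treatment after Grimme, each vibration's entropy lies between that of a harmonic oscillator and that of a free rotor, the softer vibration lying closer to the rotor, while zero-point energy and enthalpy stay harmonic. That treatment gives a 41.8 kcal/mol barrier in free energy (low modes after Grimme, 1 atm) above the separated molecules at ωB97M-V/def2-TZVP//B3LYP-D3(BJ)/def2-SVP in the gas phase.

Now change the standard state. The harmonic treatment then comes to a 39.5 kcal/mol barrier in free energy (harmonic, 1 M) above the separated molecules at ωB97M-V/def2-TZVP//B3LYP-D3(BJ)/def2-SVP in the gas phase. The treatment after Grimme comes to a 39.9 kcal/mol barrier in free energy (low modes after Grimme, 1 M) above the separated molecules at ωB97M-V/def2-TZVP//B3LYP-D3(BJ)/def2-SVP in the gas phase.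

Next, keep the structures and change the method. With the saddle point and the minima on both sides kept as optimised at B3LYP-D3(BJ)/def2-SVP, the barrier in electronic energy above the separated molecules in the gas phase comes to 17.8 kcal/mol at B3LYP-D3(BJ)/def2-SVP, 16.2 kcal/mol at PBE0-D3(BJ)/def2-SVP, 20.1 kcal/mol at PBE0-D3(BJ)/def2-TZVP and 24.7 kcal/mol at ωB97M-V/def2-TZVP. Set each against the geometry's own level. For the first comparison, in electronic energy in the gas phase, the change from B3LYP-D3(BJ)/def2-SVP to PBE0-D3(BJ)/def2-SVP//B3LYP-D3(BJ)/def2-SVP lowers the barrier, counted from the separated molecules, by 1.6 kcal/mol. For the second, in electronic energy in the gas phase, the change from B3LYP-D3(BJ)/def2-SVP to PBE0-D3(BJ)/def2-TZVP//B3LYP-D3(BJ)/def2-SVP raises the barrier, counted from the separated molecules, by 2.3 kcal/mol.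

Where does the step lead? The geometry's own level gives a reaction energy of -21.4 kcal/mol in electronic energy between the minima at the two ends of the path at B3LYP-D3(BJ)/def2-SVP in the gas phase. The reference level gives a reaction energy of -22.7 kcal/mol in electronic energy between the minima at the two ends of the path at ωB97M-V/def2-TZVP//B3LYP-D3(BJ)/def2-SVP in the gas phase.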